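Bonds to track in `C[C:5]#[CH:2].C1CC1[S:6][OH:8]>>C/[CH:5]=[CH:2]/[S@:6](C1CC1)=[O:8]`: C5-H8 forms, C2-S6 forms, O8-H8 breaks. As drawn, from left to right, this step is a syn addition of a sulfenic acid to an alkyne over five centres, giving the vinyl sulfoxide. Reading the partners: `[CH:2]#[C:5]C` has a methyl group on C5 and its terminal hydrogen on C2, and `[OH:8][S:6]C1CC1` has a cyclopropane ring and O8 on S6, with H8 on O8. So H8 moves from O8 to C5, S6 attaches to C2, and O8 stays on S6. The five atoms involved are H8, O8, S6, C2 and C5.

There is one saddle point here, and I want to be clear what "the barrier" of it means. How high is it? Which kind of energy is the number in? Does the answer move when the kind of energy changes? Counted from what?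

Convention for these notes: unless the sentence names something else, read every energy as electronic energy at ωB97M-V/def2-TZVP on geometries from B3LYP-D3(BJ)/def2-SVP in the gas phase and every barrier as measured from the separated molecules. On that footing the step has a barrier that comes to 19.0 kcal/mol in electronic energy above the separated molecules at ωB97M-V/def2-TZVP//B3LYP-D3(BJ)/def2-SVP in the gas phase.

Now the kinds of energy, one correction at a time. Zero-point energy is the vibrational energy that every molecule keeps even in its lowest vibrational state. With it included, the step shows a barrier that comes to 17.8 kcal/mol in electronic energy with zero-point energy above the separated molecules at ωB97M-V/def2-TZVP//B3LYP-D3(BJ)/def2-SVP in the gas phase. Enthalpy comes next, with a barrier that comes to 17.0 kcal/mol in enthalpy above the separated molecules at ωB97M-V/def2-TZVP//B3LYP-D3(BJ)/def2-SVP in the gas phase. Free energy then brings a barrier that comes to 28.8 kcal/mol in free energy (harmonic, 1 atm) above the separated molecules at ωB97M-V/def2-TZVP//B3LYP-D3(BJ)/def2-SVP in the gas phase. Switching the treatment of the low modes gives a barrier that comes to 29.2 kcal/mol in free energy (low modes after Grimme, 1 atm) above the separated molecules at ωB97M-V/def2-TZVP//B3LYP-D3(BJ)/def2-SVP in the gas phase. The standard state is the last thing to change, which gives a barrier that comes to 27.3 kcal/mol in free energy (low modes after Grimme, 1 M) above the separated molecules at ωB97M-V/def2-TZVP//B3LYP-D3(BJ)/def2-SVP in the gas phase. Its harmonic counterpart is a barrier that comes to 26.9 kcal/mol in free energy (harmonic, 1 M) above the separated molecules at ωB97M-V/def2-TZVP//B3LYP-D3(BJ)/def2-SVP in the gas phase.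

All of those start from the separated molecules. The two partners also form a complex at the reactant end of the path, so what happens when the count starts there? The step then has a barrier that comes to 22.0 kcal/mol in electronic energy above the complex of the two partners at ωB97M-V/def2-TZVP//B3LYP-D3(BJ)/def2-SVP in the gas phase. Free energy brings a barrier that comes to 23.8 kcal/mol in free energy (harmonic, 1 atm) above the complex of the two partners at ωB97M-V/def2-TZVP//B3LYP-D3(BJ)/def2-SVP in the gas phase. The low-mode treatment brings a barrier that comes to 22.0 kcal/mol in free energy (low modes after Grimme, 1 atm) above the complex of the two partners at ωB97M-V/def2-TZVP//B3LYP-D3(BJ)/def2-SVP in the gas phase. Counted from the complex of the two partners the barrier in electronic energy at B3LYP-D3(BJ)/def2-SVP in the gas phase is 6.4 kcal/mol higher than counted from the separated molecules. One caution: in a basis of this size each partner borrows the other's basis functions once the two are close, which lowers the complex and the transition state by a few kcal/mol against the separated molecules (basis-set superposition).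

Where does the step lead? To `C/[CH:5]=[CH:2]/[S@@:6](=[O:8])C1CC1`, with the former H8 on C5 and S6 on C2. The step has a reaction energy that comes to -26.3 kcal/mol in electronic energy between the minima at the two ends of the path at ωB97M-V/def2-TZVP//B3LYP-D3(BJ)/def2-SVP in the gas phase. The path shows a reaction energy that comes to -19.9 kcal/mol in electronic energy between the minima at the two ends of the path at B3LYP-D3(BJ)/def2-SVP in the gas phase.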